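Bonds to make and break in `CC(=O)[N-:2][N+:5](C)=[CH2:6].c1csc([C:4]#[CH:7])c1>>CC(=O)[N:2]1[N:5](C)[CH2:6][CH:7]=[C:4]1c1cccs1`: C6-C7 and N2-C4 form, and no bond is lost outright, but C6-N5 drops to a single bond and C7-C4 drops to a double bond. The step drawn here, read from left to right, is a 1,3-dipolar cycloaddition of an azomethine imine to an alkyne. The azomethine imine `[CH2:6]=[N+:5](C)[N-:2]C(C)=O` carries its negative formal charge on N2, which bears an acetyl group. Its positive formal charge stands on N5, which bears a methyl group and is joined to N2. C6 is a methylene end, double-bonded to N5. The alkyne `[CH:7]#[C:4]c1cccs1` is terminal: C7 bears one hydrogen, and C4 bears a thiophene ring, joined through the ring carbon next to sulfur. The drawing pairs the methylene end C6 with the hydrogen-bearing C7, and the acetyl-bearing N2 with the thiophene-bearing C4. In the product `CC(=O)[N:2]1[C:4](c2cccs2)=[CH:7][CH2:6][N:5]1C` a new five-membered ring holds N2, N5, C6, C7 and C4, both formal charges are gone, and the double bond between C7 and C4 lies in that ring. Both barriers are electronic energies in the gas phase, counted from the separated molecules, on geometries from B3LYP-D3(BJ)/def2-SVP. At M06-2X/def2-TZVP this step's barrier is 12.7 kcal/mol, at ωB97M-V/def2-TZVP 12.4 kcal/mol: a move by -0.3 kcal/mol. Among the 54 steps of its class computed alike the median move is -0.8 kcal/mol; between -1.3 kcal/mol and -0.4 kcal/mol lie eight of ten: this step lies over the upper end of that span. For a next step of this class computed alike, add the class's median to its barrier at M06-2X/def2-TZVP and allow 0.5 kcal/mol either way for the barrier at ωB97M-V/def2-TZVP: eight of ten or more of the counted steps lay inside. If nothing is added, this step's barrier at M06-2X/def2-TZVP is 0.3 kcal/mol off the one at ωB97M-V/def2-TZVP; with the median added the sum reads 11.9 kcal/mol and misses by 0.5 kcal/mol: within the allowance; on this step the median added makes the miss larger, not smaller; that allowance is the span's longer side from the median: a step can lie beyond the end nearer the median and within the allowance. The 54 steps counted include this step.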